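`CC[C@:3]12C(OC)=[CH:10][C@H:9]([N:5]=[N:8]1)[N:4]=[N:6]2`

Notes to self, drawing first: an ethyl group sits on bridgehead C3, a methoxy group sits on the ring carbon next to C3, and bridgehead C9 carries a hydrogen, all in `CC[C@:3]12C(OC)=[CH:10][C@H:9]([N:5]=[N:8]1)[N:4]=[N:6]2>>CC[c:3]1c(OC)[cH:10][cH:9][n:5][n:8]1.[N:4]#[N:6]`.

As drawn, from left to right, this step is a retro-Diels-Alder loss of dinitrogen from the bicyclic adduct of an azine and an alkyne.

The left side is one molecule, a bicyclic cage with C3 and C9 as its bridgeheads. Three bridges of two atoms each span them: N4 doubly bonded to N6, N5 doubly bonded to N8, and C10 doubly bonded to the methoxy carbon. The right side is two molecules. One is dinitrogen, made up of N4 and N6. The other is a pyridazine, a six-membered ring of C3, the methoxy carbon, C10, C9, N5 and N8, with N5 and N8 adjacent. Two bonds break, C3-N6 and C9-N4, and that frees the N4-N6 unit from both bridgeheads. The drawing shows no new bond between atoms that were unbonded on the left. N4-N6 rises from a double to a triple bond. In one way of writing the new ring, C3-N8 and C9-N5 rise to a double bond and N5-N8 drops to a single bond. In the other way of writing it, C9-C10 gains double-bond character.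

A reaction energy here is the product side's energy less the reactant side's, taken between the separate, relaxed molecules of the two sides; everything here is at B3LYP-D3(BJ)/def2-SVP in the gas phase, the geometries and harmonic frequencies too; in this class one molecule becomes two; free energies are for ideal gases at 298.15 K, each species at 1 atm; the entropy term of a correction is minus that temperature times the change of entropy, so a loss of entropy gives it a plus sign. The electronic reaction energy of this step, -61.7 kcal/mol, becomes -75.1 kcal/mol in free energy: the correction amounts to -13.4 kcal/mol. -12.5 kcal/mol is the entropy term by itself: splitting one molecule into two trades vibration for translation and rotation; the remaining -0.9 kcal/mol of the correction comes from zero-point energy and thermal enthalpy. Over 8,900 computed steps of every class in which one molecule becomes two (up to 27 non-hydrogen atoms), the corrections have -15.2 kcal/mol as their median, and four in five of them lie from -17.1 kcal/mol to -13.4 kcal/mol; a step of an unknown class can go by the rule by the count of molecules: take 15.2 kcal/mol off its electronic reaction energy, with a margin of 1.9 kcal/mol. The margin is too narrow for some kinds of splitting, though, which take off about 18 kcal/mol. -13.4 kcal/mol is the median correction of 54 counted steps of this one class; four in five of them lie from -14.3 kcal/mol to -13.1 kcal/mol; this step lies inside that range. To estimate the reaction energy in free energy of a further step of this class, take 13.4 kcal/mol off its electronic reaction energy and allow a margin of 0.9 kcal/mol, that range's farthest reach from its median, which covers at least four in five of the counted steps; what the margin covers is the correction's spread, not the error of a reaction energy. This step by the count of molecules: -76.9 kcal/mol, against -75.1 kcal/mol from the calculation, a gap of 1.8 kcal/mol, inside the count's margin of 1.9 kcal/mol. The class's rule on this step: -61.7 kcal/mol less 13.4 kcal/mol gives -75.1 kcal/mol, which is the computed value to the tenth; on this step the class's rule is the closer of the two.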